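`Fc1ccccc1[C:5]#[N+:3][S-:4].c1coc([C:2]#[CH:7])n1>>Fc1ccccc1-[c:5]1[n:3][s:4][c:2](-c2ncco2)[cH:7]1`

`Fc1ccccc1[C:5]#[N+:3][S-:4].CO[C:2]#[CH:7]>>CO[c:2]1[s:4][n:3][c:5](-c2ccccc2F)[cH:7]1`

Each of the two reactions drawn here, read from left to right, is a 1,3-dipolar cycloaddition of a nitrile sulfide to an alkyne.

The single change between the two structures is the group on C2 of the alkyne. The oxazol-2-yl member carries an oxazole ring there, joined through the ring carbon that stands between oxygen and nitrogen. The methoxy member carries a methoxy group, joined through its oxygen. The oxazole is a five-membered ring with one oxygen and one nitrogen.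

Everything else in the drawing is shared. The other partner is the same nitrile sulfide in both members: a chain of C5, N3 and S4, with a formal positive charge on N3, a formal negative charge on S4, and an ortho-fluorophenyl ring on C5. The alkyne is terminal, with a hydrogen on C7.

Two bonds form in each member: C5-C7 and S4-C2. No bond breaks as drawn. C5-N3 and C7-C2 are triple bonds in the starting materials and ring bonds in the product. The varied group therefore sits directly on a reacting atom, C2, which is an end of the new S4-C2 bond.

Each product is an isothiazole, a five-membered ring with sulfur and nitrogen side by side. The ortho-fluorophenyl ring stands on the ring carbon bonded to nitrogen, the varied group on the ring carbon bonded to sulfur, and a hydrogen on the carbon between those two.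

The geometries come from B3LYP-D3(BJ)/def2-SVP for both levels; every barrier below is an electronic energy in the gas phase; at 1.0 kcal/mol or less a gap counts as too close to call; a barrier means, for both members, the height above the separated molecules.

At B3LYP/def2-SVP the calculation gives 11.8 kcal/mol for the oxazol-2-yl member and 14.5 kcal/mol for the methoxy member, a gap of 2.7 kcal/mol with the oxazol-2-yl member as the lower.

The barriers at B3LYP-D3(BJ)/def2-SVP are 4.6 kcal/mol for the oxazol-2-yl member and 8.1 kcal/mol for the methoxy member, a gap of 3.5 kcal/mol with the oxazol-2-yl member as the lower.

Between B3LYP/def2-SVP and B3LYP-D3(BJ)/def2-SVP the two barriers move by -7.2 kcal/mol (the oxazol-2-yl member) and -6.4 kcal/mol (the methoxy member): the gap (the methoxy member's barrier less the oxazol-2-yl member's) goes from +2.7 kcal/mol to +3.5 kcal/mol and so moves by 0.8 kcal/mol.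

Across 383 counted pairs of 291 reactions in this class, the sizes of the moves have these medians: 7.9 kcal/mol for a barrier, 0.3 kcal/mol for a gap; for eight of ten gaps the move is 1.2 kcal/mol or less; taken over the 148 pairs whose gap is called at B3LYP/def2-SVP: the same order at B3LYP-D3(BJ)/def2-SVP in 94, the other order in 15, too close to call in 39; the class's count takes in this pair too.

Should a further pair of this class come up, take the gap at B3LYP/def2-SVP as the estimate of the gap at B3LYP-D3(BJ)/def2-SVP, usually to within 1.2 kcal/mol; the barriers themselves move at least twice as far: 7.9 kcal/mol in the median against 0.3 kcal/mol; how true either level is lies outside these numbers.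

With 0.8 kcal/mol, the move of this pair's gap lies within the allowance of 1.2 kcal/mol; and the order stands: the lower barrier is the oxazol-2-yl member's at B3LYP/def2-SVP and at B3LYP-D3(BJ)/def2-SVP.

How often such an estimate holds was counted on some computed cases of the class; for further cases it may hold less often.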